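How do I work out what this step does when all I have are the two drawn structures?

How far has each new bond come at the top of the climb, and what does that climb cost? Start from the drawing: `[CH:1]#[N+:9][S-:2].FC(F)(F)/[N:6]=[CH:8]/c1ccccc1>>FC(F)(F)[N:6]1[CH:1]=[N:9][S:2][C@H:8]1c1ccccc1`

As drawn, from left to right, this step is a 1,3-dipolar cycloaddition of a nitrile sulfide to an imine.

Partner A is `[CH:1]#[N+:9][S-:2]`, which bears C1, S2 and N9, and partner B is `FC(F)(F)/[N:6]=[CH:8]/c1ccccc1`, which bears N6 and C8.

Compare the two sides atom by atom. C1 is bonded to N6 in the product, and S2 is bonded to C8, so two bonds form, C1-N6 and S2-C8. The product holds a five-membered ring. No bond breaks as drawn, yet C1-N9 is triple in partner A and double in the product, while N6-C8 is double in partner B. In the product, N6-C8 has dropped to a single bond. The trifluoromethyl group stands on N6, the phenyl group stands on C8, and C1 carries a hydrogen.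

Now the open questions. What do the new bonds look like at the saddle point, and which has come further? The optimised structure has lengths of 2.05 Å for C1-N6 and 2.77 Å for S2-C8 at the transition state. The product end of the path has C1-N6 at 1.40 Å at the product end of the path and S2-C8 at 1.88 Å.

To measure progress we need bond orders, and the bond orders are of Wiberg's kind, in the IAO basis and the charges are IAO charges, at B3LYP-D3(BJ)/def2-SVP. The new bonds stand at a bond order of 0.33 for C1-N6 at the transition state and a bond order of 0.25 for S2-C8. The bonds drawn as multiple show a bond order of 2.24 for C1-N9 and a bond order of 1.52 for N6-C8. In the calculation, C1-N6 has covered 30% of the way to its product bond order, and S2-C8 has covered 26% of the way to its product bond order. That settles the comparison: C1-N6 and S2-C8 are about equally far along at the transition state. The saddle point also carries a synchronicity of 0.92 at the transition state. Where does it lie between the two ends? This is an early transition state, and the path has a single stage.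

Which partner gives electrons? Partner A has given up 0.04 e of charge at the transition state, and partner B has taken up 0.04 e of charge at the transition state. The frontier orbitals point the same way: the gap from the HOMO of partner B to the LUMO of partner A at B3LYP-D3(BJ)/def2-SVP, 6.7 eV, is larger than the gap from the HOMO of partner A to the LUMO of partner B at B3LYP-D3(BJ)/def2-SVP, 4.0 eV.

Now the energies. Unless something else is named, an energy here is a free energy (low modes after Grimme, 1 M) at ωB97X-D/def2-SVP on geometries from B3LYP-D3(BJ)/def2-SVP in the gas phase, and a barrier is counted from the complex of the two partners.

What does it cost to bend each partner into shape? The electronic distortion energy of partner A at B3LYP-D3(BJ)/def2-SVP in the gas phase, 14.3 kcal/mol, is larger than that of partner B, 3.6 kcal/mol. Between the bent partners, the calculation finds an electronic interaction energy of -17.5 kcal/mol between the two distorted partners at the transition state at B3LYP-D3(BJ)/def2-SVP in the gas phase.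

How high is the climb? The calculation gives a barrier in free energy (low modes after Grimme, 1 M) above the complex of the two partners at ωB97X-D/def2-SVP//B3LYP-D3(BJ)/def2-SVP in the gas phase that comes to 13.7 kcal/mol.

And where does the step end? The path closes with a -32.8 kcal/mol reaction energy in free energy (low modes after Grimme, 1 M) between the minima at the two ends of the path at ωB97X-D/def2-SVP//B3LYP-D3(BJ)/def2-SVP in the gas phase.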